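The problem as it is set. Take the step `[H]/N=[CH:4]/[N:7](O)/[C:3](C)=N/[H]>>[H]/N=[CH:3]\C.N=[C:4]=[N:7]O`, a single molecule going to two. Unless something else is named, an energy here is an electronic energy at B3LYP-D3/TZVP in the gas phase, and a barrier is counted from the reactant as the data set optimised it on its own. The saddle point and the energies, at B3LYP-D3/TZVP, come from the RGD1 data set, which assigned the saddle point to this reaction with a trained classifier and reports no path followed from it at a DFT level; ours, on the data set's geometries, are the bond orders and charges, at B3LYP-D3(BJ)/def2-SVP. What is the barrier, and what is the reaction energy?

I read the structures before anything else. In the reactant `[H]/N=[CH:4]/[N:7](O)/[C:3](C)=N/[H]`, N7 carries a hydroxyl group and sits between two carbons, C4 and C3. C4 bears H4 and an imine nitrogen. C3 bears a methyl group and an imine nitrogen of its own. The products are `[H]/N=[CH:3]\C` and `N=[C:4]=[N:7]O`. I compare the pictures. C3-H4 forms. C4-H4 breaks. N7-C3 breaks. That splits the molecule at N7. C4 keeps N7 and is drawn with two double bonds in the product.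

What kind of transition state is this? The reacting atoms are C4, N7, C3 and H4. They form a ring of four atoms. I commit to that and ask what it costs.

From the structures alone, the forecaster reasoned that a hydrogen handed between two carbons in such a small ring should be costly. It thought the hydroxyl group on N7 and the methyl group on C3 would give some help but no real relief. It therefore expected a barrier typical of four-centre hydrogen shifts with cleavage of a single bond. The forecaster pictured the hydrogen roughly between the two carbons. It expected N7-C3 to be stretched beyond a single bond though not severed.

Now the height. The calculation gives an 85.7 kcal/mol barrier in electronic energy at B3LYP-D3/TZVP in the gas phase (above the reactant as the data set optimised it on its own). On the barrier: the blind forecast of 58.0 kcal/mol for the barrier in electronic energy at B3LYP-D3/TZVP in the gas phase (above the reactant as the data set optimised it on its own) lies 27.7 kcal/mol under the calculated value.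

Next question: where does H4 sit at the saddle point? The calculation gives 1.29 Å for C3-H4 and 1.80 Å for C4-H4 and 1.50 Å for N7-C3 at the transition state. H4 thus lies further towards C3 than in the forecaster's picture of a hydrogen roughly between the two carbons. On the new bond to hydrogen: the forecast of 1.40 Å for C3-H4 is 0.11 Å longer than the calculated value and counts as a hit. On the bond that splits the molecule: the forecast of 1.95 Å for N7-C3 is 0.45 Å longer than the calculated value.

Lengths are one measure. I want the bond orders too, and I fix the terms: by bond order is meant the Wiberg bond order in the IAO basis, by charge the IAO charge, at B3LYP-D3(BJ)/def2-SVP on the data set's geometries. The saddle point shows a bond order of 0.58 for C3-H4 at the transition state and a bond order of 0.19 for C4-H4. For the bonds at N7 the calculation gives a bond order of 0.85 for N7-C3 and a bond order of 1.45 for N7-C4. How far has each come? On the two bonds of H4: C3-H4 has made 63% of its change in bond order, and C4-H4 has made 79% of its change in bond order. On the cleavage: N7-C3 has made 26% of its change in bond order. On the cleavage beside each bond of H4: C3-H4 is further along than N7-C3 at the transition state, and at the transition state, C4-H4 is further along than N7-C3. As a whole, on average the three forming and breaking bonds stand at 56% of their change in bond order at the transition state, and the transition state is central.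

What does the hydrogen carry? The calculation gives H4 with a charge of 0.00 e at the transition state, beside C4 with a charge of 0.29 e and C3 with a charge of 0.18 e.

Last, the two sides against each other. The calculation gives a reaction energy in electronic energy at B3LYP-D3/TZVP in the gas phase (between the molecules of the two sides, each as the data set optimised it on its own) that comes to 28.4 kcal/mol. For the way back it gives a reverse barrier in electronic energy at B3LYP-D3/TZVP in the gas phase (above the separate products, each as the data set optimised it on its own) that comes to 57.3 kcal/mol.

In short: a barrier of 85.7 kcal/mol in electronic energy at B3LYP-D3/TZVP in the gas phase (above the reactant as the data set optimised it on its own); a reaction energy of 28.4 kcal/mol in electronic energy at B3LYP-D3/TZVP in the gas phase (between the molecules of the two sides, each as the data set optimised it on its own).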